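`[H]/N=[C:5](/O)[C:4]([OH:8])=[C:1](C)C`

The bonds at issue are C5-C1, which forms, and C4-C5, which breaks. In the reactant `[H]/N=[C:5](/O)[C:4]([OH:8])=[C:1](C)C` the carbon C5, which carries an imine nitrogen and a hydroxyl group, is attached to C4, and C4 bears the hydroxyl oxygen O8 and is drawn with a double bond to C1, the carbon with two methyl groups. In the product `[H]/N=[C:5](/O)[C:1](C)(C)/[C-:4]=[O+:8]/[H]` the same C5 group stands on C1, which now has four carbon neighbours. C4 is left with C1 and O8 alone and is drawn with a negative formal charge beside a positive one on O8. The step is thus a shift of the C5 group from one carbon atom to its neighbour. At the saddle point C1, C4 and C5 form a three-membered ring, and O8 lies outside that ring.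

The saddle point and the minima on both sides of it were optimised at B3LYP-D3(BJ)/def2-SVP, and the other levels are single points on those structures. What remains open is a matter of numbers. How high is the barrier of such a shift? How far does its value depend on the level at which the energy is evaluated? And what does the dispersion term contribute?

A convention is needed at this point: barriers are counted from the minimum at the reactant end of the path; unless something else is named they are given in electronic energy, in the gas phase, at B3LYP-D3(BJ)/def2-SVP.

The dispersion term comes before the change of level: at B3LYP-D3(BJ)/def2-SVP, in electronic energy, the D3(BJ) dispersion term moves the barrier, counted from the minimum at the reactant end of the path, by 0.5 kcal/mol, which counts as about the same. For the remaining level, going from B3LYP-D3(BJ)/def2-SVP to ωB97M-V/def2-TZVP//B3LYP-D3(BJ)/def2-SVP, in electronic energy in the gas phase, lowers the barrier, counted from the minimum at the reactant end of the path, by 2.4 kcal/mol.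

The barriers themselves can then be set out: with the saddle point and the minima on both sides kept as optimised at B3LYP-D3(BJ)/def2-SVP, the barrier in electronic energy above the minimum at the reactant end of the path in the gas phase comes to 65.8 kcal/mol at B3LYP-D3(BJ)/def2-SVP, 66.4 kcal/mol at B3LYP/def2-SVP and 63.4 kcal/mol at ωB97M-V/def2-TZVP.

The reaction energies are a separate matter. At the geometry's own level the calculation gives a reaction energy of 49.5 kcal/mol in electronic energy between the minima at the two ends of the path at B3LYP-D3(BJ)/def2-SVP in the gas phase. With the dispersion term left out, the result is a reaction energy of 50.6 kcal/mol in electronic energy between the minima at the two ends of the path at B3LYP/def2-SVP//B3LYP-D3(BJ)/def2-SVP in the gas phase. The remaining single points yield a reaction energy of 44.2 kcal/mol in electronic energy between the minima at the two ends of the path at ωB97M-V/def2-TZVP//B3LYP-D3(BJ)/def2-SVP in the gas phase.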